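Notes to self, going by the drawn structures for now: `C[C@@:2]1([CH:3]=O)[CH:8]=[CH:4][CH:6]=[C:5]1Cl>>C[C:2]1=[CH:8][CH:4]=[CH:6][C@:5]1(Cl)[CH:3]=O`. The left side is `C[C@@]1(C=O)C=CC=C1Cl`, the right side is `CC1=CC=C[C@]1(Cl)C=O`, and both hold the same atoms.

Start with what sits where on the left. C2 carries a methyl group and a formyl group, whose carbon is C3. C2 also has two ring neighbours, C5 and C8. C5 carries the chlorine atom and has no hydrogen. C8, C4 and C6 carry one hydrogen each. The ring has five carbons: C2, C8, C4, C6 and C5. C4-C8 and C5-C6 are its two double bonds, C6-C4 is the single bond between them, and C2 is the one ring carbon with four single bonds. It is also the stereocentre drawn on the left.

As drawn, from left to right, this step is a [1,5]-sigmatropic shift of an acyl group around a cyclopentadiene ring.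

Now the account of the bonds, atom by atom. C3-C5 forms. C3-C2 breaks. C3 carries its hydrogen and its oxygen with it, so the formyl group arrives intact on the ring neighbour of its old seat. The carbon that gives the formyl group up bears the methyl group, and the carbon that receives it bears the chlorine atom.

The ring double bonds change places as well. C2-C8 rises to a double bond. C6-C4 rises to a double bond. C5-C6 drops to a single bond. C4-C8 drops to a single bond.

Reading the right side as a check on this bookkeeping: C5 now holds the chlorine atom and the formyl group, has four single bonds, and is the stereocentre drawn there. C2 holds the methyl group and sits in a ring double bond with C8. C4 and C6 share the other ring double bond, and C8, C4 and C6 still carry one hydrogen each. The methyl group stays on C2 and the chlorine atom stays on C5 throughout.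

So one bond forms and one breaks, and the formyl carbon C3 is bonded to the ring at both ends of the path. How far have C3-C5 and C3-C2 come at the saddle point, and where does that put this step among its like?

How far a bond has come means the share that it has made of its change in Wiberg bond order between the path's two ends; energies are electronic, at B3LYP-D3(BJ)/def2-SVP, in the gas phase, counted from the minimum at the reactant end of the path. The step has a barrier of 16.7 kcal/mol and a reaction energy of +2.3 kcal/mol. At the saddle point C3-C5 measures 1.91 Å (bond order 0.42) and C3-C2 measures 1.93 Å (bond order 0.40). There the two forming and breaking bonds have come 51% of their way on the mean; in its class, 138 steps computed alike, the median is 50% and eight of ten lie between 48% and 52%: this step lies at the upper edge of that span, within a point of its end. These steps split at their median reaction energy, -1.4 kcal/mol: the half with the lower reaction energies has its saddle points at a median of 49%, the other half at 51%: in this class the bonds have come less far at the saddle points of the steps with the lower reaction energies; this step is of the half with the higher reaction energies. Its class beside two others computed alike, in the order of their median reaction energies; each gives that median and the median of how far the bonds have come at the saddle points: 97 steps of the kind a gas-phase shift of a hydrogen from oxygen to silicon within the Lewis adduct of a silylene with a single water or alcohol molecule, the second half of the insertion into the O-H bond: -55.3 kcal/mol, 60%; 57 steps of the kind a 1,3-dipolar cycloaddition of a nitrone to a nitrile: -16.6 kcal/mol, 40%; this step's own class, 138 steps: -1.4 kcal/mol, 50%. A next step of this step's class has 2 points to allow for around the class's median: eight of ten or more of its steps keep within that; less far the lower that next step's reaction energy.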